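Start with what is on the paper. The imine `C/[N:8]=[CH:3]/C1CC1` carries a methyl group on N8 and a cyclopropyl group on C3, and it is the same in both reactions. The diene is `[CH2:9]=[CH:1][C:7](=[CH2:4])Br` in the bromo member and `[CH2:9]=[CH:1][C:7](=[CH2:4])C(C)=O` in the acetyl member. The two differ only in the group on C7, an inner diene carbon that forms no new bond itself and stands right next to C4, one of the diene ends. With labels, the bromo reaction is `Br[C:7]([CH:1]=[CH2:9])=[CH2:4].C/[N:8]=[CH:3]/C1CC1>>C[N:8]1[CH2:9][CH:1]=[C:7](Br)[CH2:4][C@H:3]1C1CC1` and the acetyl reaction is `CC(=O)[C:7]([CH:1]=[CH2:9])=[CH2:4].C/[N:8]=[CH:3]/C1CC1>>CC(=O)[C:7]1=[CH:1][CH2:9][N:8](C)[C@H:3](C2CC2)[CH2:4]1`. C4-C3 and C9-N8 are the new bonds, so a six-membered ring closes. As drawn, C7-C1 rises to a double bond, while C4-C7, C1-C9 and C3-N8 each drop to a single bond.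

From these structures the forecaster reasoned that C3 would be the electrophilic end of the imine and that C4 should ideally be nucleophilic. The forecaster reasoned that an acetyl group on C7 would turn C4 into an electrophilic position, a mismatch with C3. It also thought the acetyl group would get in the way beside the forming C4-C3 bond. Bromine was thought to be a mild change that would leave the diene close to its native reactivity. The forecaster expected the bromo member to have the lower barrier. It expected the gap to stay limited, since the imine would be unactivated in both members.

For the energies, the level is ωB97M-V/def2-TZVP//B3LYP-D3(BJ)/def2-SVP in the gas phase, the energies are given in electronic energy and a barrier is counted from the separated molecules, unless something else is named. The members are compared by their endo transition states, and the exo ones are left out. The blind forecast that the bromo member would have the lower barrier does not hold: the barrier in electronic energy above the separated molecules at ωB97M-V/def2-TZVP//B3LYP-D3(BJ)/def2-SVP in the gas phase for the acetyl member, 21.8 kcal/mol, is lower than that for the bromo member, 25.4 kcal/mol. The blind forecast of 2.0 kcal/mol for the gap by which the bromo member would lie below the other, both barriers taken in electronic energy above the separated molecules at ωB97M-V/def2-TZVP//B3LYP-D3(BJ)/def2-SVP in the gas phase, came out 5.6 kcal/mol too large. Going from the bromo member to the acetyl member, the barrier in electronic energy above the separated molecules at ωB97M-V/def2-TZVP//B3LYP-D3(BJ)/def2-SVP in the gas phase of the acetyl member lies 3.6 kcal/mol below that of the bromo member.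

Now the transition states. Bond orders are Wiberg bond orders in the IAO basis and charges are IAO charges, at B3LYP-D3(BJ)/def2-SVP. The two members are about the same in the mean share of their change in bond order that the two forming bonds have made and the charge on C3, all at the transition state. The group on C7 stands next to C4. Of the two ends of the forming C4-C3 bond, C4 is the one to look at: the charge on C4 at the transition state of the bromo member, -0.35 e, is more negative than that at the transition state of the acetyl member, -0.28 e. The other new bond is C9-N8. Its nitrogen end shows a contrast of its own: the charge on N8 at the transition state of the acetyl member, -0.27 e, is more negative than that at the transition state of the bromo member, -0.22 e. Its carbon end comes out as C9 with a charge of -0.17 e at the transition state of the bromo member, beside C9 with a charge of -0.19 e at the transition state of the acetyl member.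

On how evenly the two new bonds form, the synchronicity at the transition state of the acetyl member, 0.98, is larger than that at the transition state of the bromo member, 0.75. C9-N8 and C4-C3 are about equally far along at the transition state of the acetyl member. At the end of the step, the reaction energy in electronic energy between the separate, relaxed molecules of the two sides at ωB97M-V/def2-TZVP//B3LYP-D3(BJ)/def2-SVP in the gas phase for the bromo member, -34.5 kcal/mol, is higher than that for the acetyl member, -37.6 kcal/mol. For comparison, the barrier in electronic energy above the separated molecules at B3LYP-D3(BJ)/def2-SVP in the gas phase for the acetyl member, 15.9 kcal/mol, is lower than that for the bromo member, 19.4 kcal/mol.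

Does the charge on N8 at the transition state go along with the barrier here?

In this pair the lower barrier in electronic energy above the separated molecules at ωB97M-V/def2-TZVP//B3LYP-D3(BJ)/def2-SVP in the gas phase goes with the more negative charge on N8 at the transition state.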